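The reactant has a central nitrogen with a methyl group on it, and on either side of that nitrogen stands a carbon bearing an amino group and an imino nitrogen with one hydrogen: `[H]/N=[C:1](/N)[N:7](C)/[C:4](N)=[N:3]/[H]>>[H]/N=[C:1](/N)[NH:3]/[C:4](N)=[N:7]/C`. The bonds that change in this step: a carbon-nitrogen bond forms, a carbon-nitrogen bond breaks, a carbon-nitrogen single bond becomes a double bond and a carbon-nitrogen double bond becomes a single bond; the members of its class, steps that start from one molecule, drawn from a public data set and recomputed here, share this pattern. The class takes in which changing bonds share an atom and leaves out all else in a structure; in size the members go up to 9 non-hydrogen atoms.

Which atoms are the reacting ones? The central nitrogen is N7, joined by single bonds to C1 and C4 and carrying the methyl group. C1 bears an amino group and a double bond to an imino nitrogen outside the reacting atoms. C4 bears an amino group and the double bond to N3, and N3 carries one hydrogen.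

What changes at C1 and at C4? C1 changes its nitrogen partner: N3-C1 forms and C1-N7 breaks. At C4, the bond C4-N7 rises to a double bond, and N3-C4 drops to a single bond.

What shape do the reacting atoms take? At the saddle point C1, N3, C4 and N7 form a ring of four atoms.

What is new in the product? Its central nitrogen is now N3, with one hydrogen, and N7 has become an end imino nitrogen carrying the methyl group.

Measured from the minimum at the reactant end of the path, the two barriers share one level, B3LYP-D3(BJ)/def2-SVP in the gas phase, which also gave geometries and harmonic frequencies; in this class one molecule passes through the saddle point. Zero-point energy is what a molecule's vibrations keep at absolute zero; a barrier takes in its change from starting point to saddle point. This step's barrier is 48.3 kcal/mol in electronic energy and 45.6 kcal/mol with zero-point energy: a correction of -2.7 kcal/mol. In the 76 steps counted for this class the median correction is -2.2 kcal/mol, four in five from -3.1 kcal/mol to -1.5 kcal/mol; this step's correction lies inside that range. For a further step of the class: its electronic barrier less 2.2 kcal/mol, margin 0.9 kcal/mol: enough in at least four of five counted steps. Checked on this step itself: 46.1 kcal/mol from the rule, 45.6 kcal/mol from the calculation, a distance of 0.5 kcal/mol, inside the margin.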